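Before any energy, what sits on the reacting atoms? The reaction as drawn is `CC(C)(c1ccc(Cl)cc1)[C:2]#[CH:3].C[B:8](Cl)[Cl:9]>>CC(C)(c1ccc(Cl)cc1)/[C:2](=[CH:3]/[Cl:9])[B:8](C)Cl`. C2 is the inner alkyne carbon and carries a carbon bearing two methyl groups and a para-chlorophenyl ring; C3 is the terminal alkyne carbon and carries one hydrogen. B8 holds a methyl group and two chlorines, and Cl9 is one of those chlorines. Comparing the two sides, C2-B8 forms, C3-Cl9 forms and B8-Cl9 breaks, while C2-C3 is drawn triple on the left and double on the right. As drawn, from left to right, this step is a haloboration of an alkyne, boron and the halogen adding to one side over four centres.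

What has to be known? How high is the saddle point of this step, how much energy separates its two sides, and how far does each number differ from level to level? The saddle point and the minima on both sides were optimised at B3LYP-D3(BJ)/def2-SVP; every other level here is a single point on those geometries. Unless something else is named, an energy here is an electronic energy at B3LYP-D3(BJ)/def2-SVP in the gas phase and a barrier is counted from the separated molecules. The climb to the saddle point comes out as a barrier of 15.0 kcal/mol at B3LYP-D3(BJ)/def2-SVP in the gas phase, in electronic energy, above the separated molecules. Between the two ends stands a reaction energy of -17.8 kcal/mol at B3LYP-D3(BJ)/def2-SVP in the gas phase, in electronic energy, between the separate, relaxed molecules of the two sides.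

Is that barrier the same at another level? Take ωB97X-D/def2-SVP next, on the same geometries. The step then shows a barrier of 17.1 kcal/mol at ωB97X-D/def2-SVP//B3LYP-D3(BJ)/def2-SVP in the gas phase, in electronic energy, above the separated molecules. Beside it stands a reaction energy of -18.0 kcal/mol at ωB97X-D/def2-SVP//B3LYP-D3(BJ)/def2-SVP in the gas phase, in electronic energy, between the separate, relaxed molecules of the two sides. With B3LYP-D3(BJ)/def2-SVP as the reference, ωB97X-D/def2-SVP//B3LYP-D3(BJ)/def2-SVP gives a barrier, counted from the separated molecules, that is 2.1 kcal/mol higher, in electronic energy in the gas phase.

And with the functional of that level kept and the basis set exchanged? That single point yields a barrier of 20.8 kcal/mol at ωB97X-D/def2-TZVP//B3LYP-D3(BJ)/def2-SVP in the gas phase, in electronic energy, above the separated molecules. Its companion is a reaction energy of -14.4 kcal/mol at ωB97X-D/def2-TZVP//B3LYP-D3(BJ)/def2-SVP in the gas phase, in electronic energy, between the separate, relaxed molecules of the two sides. With B3LYP-D3(BJ)/def2-SVP as the reference, ωB97X-D/def2-TZVP//B3LYP-D3(BJ)/def2-SVP gives a barrier, counted from the separated molecules, that is 5.8 kcal/mol higher, in electronic energy in the gas phase.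

One functional remains, on that same basis set: what does it give for this saddle point? The remaining single point yields a barrier of 18.9 kcal/mol at ωB97M-V/def2-TZVP//B3LYP-D3(BJ)/def2-SVP in the gas phase, in electronic energy, above the separated molecules. For the two ends it has a reaction energy of -13.7 kcal/mol at ωB97M-V/def2-TZVP//B3LYP-D3(BJ)/def2-SVP in the gas phase, in electronic energy, between the separate, relaxed molecules of the two sides. With B3LYP-D3(BJ)/def2-SVP as the reference, ωB97M-V/def2-TZVP//B3LYP-D3(BJ)/def2-SVP gives a barrier, counted from the separated molecules, that is 3.9 kcal/mol higher, in electronic energy in the gas phase.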